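We start at the far end of `[Pd+:3]([c:6]1c(-c2nc(on2)C[C@H]2CCN(c3cc4c(nc3)cccc4)C2)ccc(F)c1)(<-[P:4](C(C)C)(C(C)C)C(C)C)<-[OH:1][B-:2]([c:5]1ccc(F)cc1)(O)O>>[Pd:3](<-[OH:1][B:2](O)O)(<-[P:4](C(C)C)(C(C)C)C(C)C)([c:6]1cc(ccc1-c1noc(n1)C[C@@H]1CN(c2cc3c(nc2)cccc3)CC1)F)[c:5]1ccc(cc1)F`, with the quinoline ring system. Its nitrogen-bearing ring is tied through a carbon to the nitrogen of a pyrrolidine, and a methylene on that pyrrolidine leads us to a five-membered ring holding one oxygen and two nitrogens. That ring sits on a fluorinated benzene ring, ortho to C6, and C6 brings us to the metal. Pd3 carries this aryl group at C6 and a boronate at O1. The phosphine is triisopropylphosphine, bound through P4. On the other side of O1 we find B2, which carries two hydroxyl groups and a para-fluorophenyl ring at C5. At the start C5 is bound to B2 and already reaches the fourth site on Pd3. The step is the transmetalation of an aryl boronate to palladium. C5 leaves B2 for Pd3. The neural network potential OrbMol v2 provided the energies and geometries.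

The forecaster saw a cationic palladium centre with the boronate already held through O1 and C5 leaning on the metal, and judged that the four-membered ring of Pd3, O1, B2 and C5 needed little reorganisation. The forecaster reasoned that the electron-rich boronate had a long carbon-boron bond polarised toward carbon, and that the electrophilic metal would pull C5 in as an almost intact aryl anion equivalent. The para fluorine, in that view, weakened the carbon's nucleophilicity a little without altering the mechanism. Strong donation from the phosphine tempered the metal's electrophilicity, yet the site opposite it looked weakly held and open, and the forecaster settled on a modest barrier. Collapse of the charge separation in the gas phase, a strong new metal-aryl bond and boron turning planar all pointed clearly downhill, even with a weaker oxygen donor now opposite an aryl group. The saddle point looked somewhat early to central, with C5 well on its way to Pd3 and C5-B2 only partly stretched.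

Now we turn to the calculation. Only this step of the coupling was computed, starting from the bound boronate. Pd3-C5 is 2.34 Å before the step, 2.16 Å at the saddle point and 2.04 Å after the step. For the forming bond at the saddle point the forecast came to 2.22 Å, 0.06 Å too long. C5-B2 goes from 1.65 Å before the step to 2.00 Å at the saddle. The forecast of 1.83 Å for the breaking bond at the saddle point lay 0.17 Å too short. We move along to the oxygen. B2-O1 goes from 1.54 Å before the step to 1.47 Å in the transition structure and to 1.40 Å after the step. Before the step Pd3-O1 is 2.14 Å, at the saddle point 2.16 Å. Then we look at the phosphine. Pd3-P4 is 2.27 Å before the step, 2.32 Å in the transition structure and 2.39 Å after the step. Next we draw the angles around the metal. Before the step the angle C6-Pd3-C5 is 104°, at the saddle point 89°, after the step 84°. At the transition state the four atoms on Pd3 pair off, C5 across from P4 and O1 across from C6. The angle P4-Pd3-C5 is 174° in the transition structure and 178° after the step. The potential was trained to match ωB97M-V/def2-TZVPD. We now leave the geometry and write energies on the board. Gas-phase electronic energy is meant, counted from the starting form. The computation yields a barrier of 11.3 kcal/mol. The path began from a single starting conformer. On the barrier the forecaster gave 9.0 kcal/mol, which is 2.3 kcal/mol too low. Counted from the start, the final form is 1.3 kcal/mol lower, and the final form faces a barrier of 12.6 kcal/mol for the way back. The guess for the end minus the start, -12.0 kcal/mol, ended up 10.7 kcal/mol too low.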